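The diene `[CH2:4]=[CH:6][C:7](=[CH2:2])Br` carries a bromine atom on C7, the inner carbon next to the methylene end C2, while the other inner carbon C6 and the other methylene end C4 bear only hydrogen. In `COC(=O)[CH:9]=[O:3]` the aldehyde carbon C9 is joined directly to a methyl ester group and doubly bonded to O3. On the way to `COC(=O)[C@H:9]1[CH2:4][CH:6]=[C:7](Br)[CH2:2][O:3]1` two bonds form. C4-C9 closes and C2-O3 closes. C6-C7 rises to a double bond, and C4-C6, C7-C2 and C9-O3 each drop to a single bond. The product is a six-membered ring with one oxygen atom, the ester group on the carbon next to that oxygen and the bromine atom on the remaining double bond.

The forecaster reasoned that the ester group would pull electron density from the aldehyde and make it a good partner for the diene. It thought the bromine atom would perturb the diene only mildly. The forecaster argued that, with nothing added to activate the aldehyde, the climb should stay that of an ordinary thermal cycloaddition. For the reaction energy the forecaster reasoned that giving up a carbon-oxygen double bond should pay back less than an all-carbon case would, and that the lost conjugation of the diene should trim the release further.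

A convention comes before any energy: unless something else is named, an energy here is an electronic energy at ωB97M-V/def2-TZVP on geometries from B3LYP-D3(BJ)/def2-SVP in the gas phase, and a barrier is counted from the separated molecules. The saddle point, an exo arrangement with a ring of six reacting atoms, stands at a 20.2 kcal/mol barrier in electronic energy above the separated molecules at ωB97M-V/def2-TZVP//B3LYP-D3(BJ)/def2-SVP in the gas phase. The blind forecast of 23.0 kcal/mol for the barrier in electronic energy above the separated molecules at ωB97M-V/def2-TZVP//B3LYP-D3(BJ)/def2-SVP in the gas phase came out 2.8 kcal/mol too high. As for the energy of the product side, the blind forecast of -21.0 kcal/mol for the reaction energy in electronic energy between the separate, relaxed molecules of the two sides at ωB97M-V/def2-TZVP//B3LYP-D3(BJ)/def2-SVP in the gas phase came out 12.5 kcal/mol too high.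

The same saddle point can be quoted in other kinds of energy. Zero-point energy is the vibrational energy that a molecule keeps even in its lowest state. With that term included the calculation gives a 22.2 kcal/mol barrier in electronic energy with zero-point energy above the separated molecules at ωB97M-V/def2-TZVP//B3LYP-D3(BJ)/def2-SVP in the gas phase. The enthalpy count yields a 21.4 kcal/mol barrier in enthalpy above the separated molecules at ωB97M-V/def2-TZVP//B3LYP-D3(BJ)/def2-SVP in the gas phase. Next comes a 35.4 kcal/mol barrier in free energy (harmonic, 1 atm) above the separated molecules at ωB97M-V/def2-TZVP//B3LYP-D3(BJ)/def2-SVP in the gas phase. Treating the low modes differently leads to a 36.3 kcal/mol barrier in free energy (low modes after Grimme, 1 atm) above the separated molecules at ωB97M-V/def2-TZVP//B3LYP-D3(BJ)/def2-SVP in the gas phase, and changing the standard state to a 34.4 kcal/mol barrier in free energy (low modes after Grimme, 1 M) above the separated molecules at ωB97M-V/def2-TZVP//B3LYP-D3(BJ)/def2-SVP in the gas phase.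

The other choice is the starting point of the count. From the complex that diene and aldehyde form, the climb comes out as a 22.3 kcal/mol barrier in electronic energy above the complex of the two partners at ωB97M-V/def2-TZVP//B3LYP-D3(BJ)/def2-SVP in the gas phase.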